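`CC(C)/[CH:5]=[S+:7]/[O-:8].C/[CH:9]=[CH:6]/C>>CC(C)[C@@H:5]1[S:7][O:8][C@@H:6](C)[C@@H:9]1C`

`CC(C)/[CH:5]=[S+:7]/[O-:8].C/[CH:6]=[CH:9]/C=O>>CC(C)[C@H:5]1[S:7][O:8][C@H:6](C)[C@H:9]1C=O`

One class holds both reactions shown: taken from left to right as drawn, either one is a 1,3-dipolar cycloaddition of a sulfine (a thiocarbonyl oxide) to an alkene.

What stays the same in both reactions is the sulfine on the left-hand side, `CC(C)/[CH:5]=[S+:7]/[O-:8]`: an isopropyl group on C5, with C5 doubly bonded to a positively charged S7 and S7 singly bonded to a negatively charged O8. Beside it, the methyl member has the alkene `C/[CH:9]=[CH:6]/C` and the formyl member has the alkene `C/[CH:6]=[CH:9]/C=O`; in each, C9 and C6 are joined by a double bond and C6 carries a methyl group. On the right-hand side stands one neutral molecule in each case, `CC(C)[C@@H:5]1[S:7][O:8][C@@H:6](C)[C@@H:9]1C` for the methyl member and `CC(C)[C@H:5]1[S:7][O:8][C@H:6](C)[C@H:9]1C=O` for the formyl member. Its five-membered ring runs through C5, S7, O8, C6 and C9. Two bonds are new on the right-hand side: C5-C9 forms and O8-C6 forms. C5-S7 drops to a single bond, C9-C6 drops to a single bond, and the formal charges on S7 and O8 are gone. The one group that is changed is a methyl group in the methyl member and a formyl group in the formyl member. It sits on C9 on both sides, and C9 is itself an atom whose bonds change.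

One definition serves both members: right-hand side less left-hand side, taken between the separate, relaxed molecules of the two sides; two reaction energies within 1.0 kcal/mol of each other are too close to call; otherwise the more negative one is named as the lower; what is compared throughout is the electronic reaction energy at B3LYP-D3(BJ)/def2-SVP; the same structures, those optimised in the gas phase, are used in both media. Taken in the gas phase, the reaction energy is -43.7 kcal/mol in the methyl member's case and -39.5 kcal/mol in the formyl member's, so that the methyl member lies 4.2 kcal/mol lower. For the reaction energy in a conductor-like polarizable continuum model of toluene the calculation returns -42.3 kcal/mol for the methyl member and -37.2 kcal/mol for the formyl member: a difference of 5.1 kcal/mol, and the methyl member lies lower. The difference, the formyl member's reaction energy less the methyl member's, is what a formal exchange would cost or give: the formyl member's reaction forwards together with the methyl member's backwards. The step from the gas phase to the conductor-like model of toluene changes the reaction energy of the methyl member by +1.4 kcal/mol and that of the formyl member by +2.3 kcal/mol; the difference between the two changes by 0.9 kcal/mol, from +4.2 kcal/mol to +5.1 kcal/mol. The count for this class covers 480 pairs built from 376 reactions: by size, reaction energies shift by 1.8 kcal/mol in the median and differences change by 0.3 kcal/mol; eight in ten differences change by no more than 0.5 kcal/mol; 374 pairs can be ranked in the gas phase, and in the conductor-like model of toluene the ranking is unchanged in 364, reversed in none and lost, as too close, in 10; this pair is part of that count. Looking ahead to the next pair of this class, the difference in the conductor-like model of toluene can be put equal to the one in the gas phase, a rule that is off by 0.5 kcal/mol or less eight times out of ten; of the 374 ranked pairs the ranking survives in 364; for a single reaction energy the median shift is 1.8 kcal/mol, two times the difference's 0.3 kcal/mol or more; the counts compare one setting with the other and give no verdict on the continuum model. In this pair the difference changes by 0.9 kcal/mol, outside the rule's 0.5 kcal/mol; the methyl member stays the lower member, in the gas phase and in the conductor-like model of toluene.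

How often such an estimate holds was counted on some computed cases of the class; for further cases it may hold less often.

The def2-SVP basis is too small for the bonds of oxidised sulfur. With the geometries unchanged, a better level, ωB97M-V/def2-TZVP, gives gas-phase reaction energies of -35.7 kcal/mol for the methyl member and -31.0 kcal/mol for the formyl member.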